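Two bonds form in `CS(=O)(=O)[N:6]=[N+:9]=[N-:7].CO/[CH:5]=[CH:3]\C>>CO[C@@H:5]1[N:7]=[N:9][N:6](S(C)(=O)=O)[C@@H:3]1C`: N6-C3 and N7-C5. In the same step, C3-C5 drops to a single bond, and N6-N9 drops to a single bond. The step drawn here, read from left to right, is a 1,3-dipolar cycloaddition of an azide to an alkene. Partner A is `CS(=O)(=O)[N:6]=[N+:9]=[N-:7]`, which bears N6, N7 and N9, and partner B is `C/[CH:3]=[CH:5]\OC`, which bears C3 and C5. The methylsulfonyl group stands on N6, the methoxy group on C5 and the methyl group on C3. The product is a five-membered ring of N6, N9, N7, C3 and C5, with a double bond between N7 and N9.

Several questions are open. How long are N6-C3 and N7-C5 at the transition state, and how far has each bond come? Where between reactant and product does the saddle point lie? Which partner gives electrons to the other, and what does it cost to bend each one into shape? How high is the barrier, and where does the step end?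

The computed saddle point shows 2.18 Å for N6-C3 and 2.16 Å for N7-C5 at the transition state. The finished ring has N6-C3 measuring 1.48 Å at the product end of the path and N7-C5 measuring 1.49 Å. Here by bond order is meant the Wiberg bond order in the IAO basis, by charge the IAO charge, at B3LYP-D3(BJ)/def2-SVP. N6-C3 has made 31% of its change in bond order at the transition state, and N7-C5 has made 36% of its change in bond order. Among the bonds already present, the saddle point has a bond order of 1.45 for C3-C5 and a bond order of 1.36 for N6-N9, next to a bond order of 2.08 for N9-N7. As for the place on the path, this is an early transition state, and the path runs in one stage. The optimised structure carries a synchronicity of 0.91 at the transition state. Charge passes between the partners at this point: partner B has given up 0.21 e of charge at the transition state, and partner A has taken up 0.21 e of charge at the transition state.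

Energies come next. What follows is electronic energy at ωB97M-V/def2-TZVP on geometries from B3LYP-D3(BJ)/def2-SVP in the gas phase, with each barrier counted from the separated molecules, wherever nothing else is named. For the frontier orbitals, the gap from the HOMO of partner A to the LUMO of partner B at B3LYP-D3(BJ)/def2-SVP, 9.1 eV, is larger than the gap from the HOMO of partner B to the LUMO of partner A at B3LYP-D3(BJ)/def2-SVP, 3.8 eV. Bending the partners into shape has its price: the electronic distortion energy of partner A at B3LYP-D3(BJ)/def2-SVP in the gas phase, 28.3 kcal/mol, is larger than that of partner B, 7.6 kcal/mol. Opposite this cost stands an electronic interaction energy of -23.3 kcal/mol between the two distorted partners at the transition state at B3LYP-D3(BJ)/def2-SVP in the gas phase. The calculation assigns the climb a barrier that comes to 20.4 kcal/mol in electronic energy above the separated molecules at ωB97M-V/def2-TZVP//B3LYP-D3(BJ)/def2-SVP in the gas phase. At the end of the step stands a reaction energy of -30.8 kcal/mol in electronic energy between the separate, relaxed molecules of the two sides at ωB97M-V/def2-TZVP//B3LYP-D3(BJ)/def2-SVP in the gas phase.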